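What the forecaster could see were the drawn structures, the bonds that change, and the question asked; what it could not see was any number of the calculation. The structures are these. The first reactant, `[H]/N=C(\C)[CH:4](C)[NH2:9]`, has a carbon C4 that bears a methyl group, the hydrogen H4 and an amino nitrogen N9, and N9 in turn bears H9. The second reactant, `[H]/[N:2]=[N:7]/[H]`, offers the two doubly bonded nitrogens N2 and N7. On the product side stand `[H]/N=C(C)/[C:4](C)=[N:9]/[H]` and `[NH2:7][NH2:2]`. Between the two sides C4-H4 breaks and N2-H4 forms. Likewise N9-H9 breaks and N7-H9 forms. As drawn, C4-N9 rises to a double bond and N7-N2 drops to a single bond. The reacting atoms form a ring of six atoms at the transition state.

The forecaster reasoned that saturating the nitrogen-nitrogen double bond should release energy while taking two hydrogens from the amine should cost energy. It reasoned that conjugation of the new imine with its neighbour would soften that cost. From this near balance the forecaster concluded that the transition state would be neither early nor late but central. On the barrier, the forecaster argued that two bonds to hydrogen would have to be stretched at once, and it expected the methyl groups to change this only slightly. For the hydrogen on carbon, the forecaster judged that its bond to C4 would be the harder one to break, and it expected H4 to sit roughly equally distant from C4 and N2.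

The RGD1 data set reports no path followed from this saddle point at a DFT level; it assigned the saddle point to this reaction with a trained classifier. The saddle point and the energies are the set's: electronic energies at B3LYP-D3/TZVP in the gas phase, each side as the set optimised it, each molecule on its own. Ours, at B3LYP-D3(BJ)/def2-SVP on the set's geometries, are the bond orders (Wiberg, IAO basis) and the IAO charges.

The geometry of the six-membered ring comes first, and within it the hydrogen that leaves carbon. The optimised saddle point has a C4-H4 distance of 1.54 Å at the transition state. The forecast of 1.38 Å for C4-H4 came out 0.16 Å too short. On the acceptor side of the same hydrogen the structure shows an N2-H4 distance of 1.16 Å. For this contact, the forecast of 1.35 Å for N2-H4 came out 0.19 Å too long. The other hydrogen, H9, is described by an N9-H9 distance of 1.07 Å and an N7-H9 distance of 1.73 Å.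

The bond orders put the same picture in terms of shares of change. For the transfer of H4, C4-H4 has made 71% of its change in bond order, and N2-H4 has made 68% of its change in bond order. For the transfer of H9, N9-H9 has made 19% of its change in bond order, and N7-H9 has made 18% of its change in bond order. The two bonds of the ring that only change their order appear as C4-N9 with a bond order of 1.24 and N7-N2 with a bond order of 1.37. Averaged over the ring, the four forming and breaking bonds have made 44% of their change in bond order on average. As to the position of the saddle point between the two sides, the blind forecast that the transition state would be central holds: the transition state is central.

The energies remain. The step has a reaction energy of -12.3 kcal/mol. The back reaction faces a 27.0 kcal/mol reverse barrier above the separate products. In the forward direction the calculation gives a barrier above the separate reactants that comes to 14.6 kcal/mol. Here the blind forecast of 28.0 kcal/mol for the barrier came out 13.4 kcal/mol too high. A second calculation, at the more reliable ωB97M-V/def2-TZVP//B3LYP-D3(BJ)/def2-SVP and with each molecule at its lowest located minimum, gives this step a forward barrier of 31.7 kcal/mol and a reaction energy of -6.3 kcal/mol.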